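`C[c:7]1[n:3][n:2][cH:6][n:5][n:1]1.FC(F)(F)C(F)(F)[CH:4]=[CH2:8]`

Study notes, one step. The six-membered ring has four nitrogens and two carbons: C7 carries a methyl group and sits between N1 and N3, while C6 carries only hydrogen and sits between N2 and N5. On the alkene, C4 bears the pentafluoroethyl group and C8 is the bare methylene end. The whole step as drawn: `C[c:7]1[n:3][n:2][cH:6][n:5][n:1]1.FC(F)(F)C(F)(F)[CH:4]=[CH2:8]>>C[C@@:7]12[N:3]=[N:2][C@@H:6]([N:5]=[N:1]1)[CH2:8][C@H:4]2C(F)(F)C(F)(F)F`. The step drawn here, read from left to right, is a Diels-Alder reaction of an azine with an alkene. Two bonds form, C7-C4 and C6-C8. C4-C8 drops to a single bond, and N1-N5 and N3-N2 rise to double bonds.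

What would one guess from the drawing alone? The forecaster reasoned that the ring would accept electrons and would seek an electron-rich alkene. The pentafluoroethyl group should pull electron density off the alkene and weaken that interaction. The methyl group on C7 was expected to work against the reaction too, though only weakly. The two substituents would end up next to each other, and that should add some cost at the forming C7-C4 bond. The forecaster concluded that the barrier would be raised by these effects. Turning two pi bonds into two sigma bonds should release energy. The forecaster reasoned that the ring would give up a good deal of stabilisation and that the two bridges of the product would cost energy. It concluded that the energy released would stay limited.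

Now the convention for everything below: the level is ωB97M-V/def2-TZVP//B3LYP-D3(BJ)/def2-SVP in the gas phase and the energies are given in electronic energy, unless something else is named; a barrier is counted from the separated molecules. The climb to the saddle point comes out as a barrier in electronic energy above the separated molecules at ωB97M-V/def2-TZVP//B3LYP-D3(BJ)/def2-SVP in the gas phase that comes to 17.1 kcal/mol. Barrier first: the blind forecast of 27.5 kcal/mol for the barrier in electronic energy above the separated molecules at ωB97M-V/def2-TZVP//B3LYP-D3(BJ)/def2-SVP in the gas phase lies 10.4 kcal/mol over the calculated value.

The zero can also sit at the complex of the two partners. That count gives a barrier in electronic energy above the complex of the two partners at ωB97M-V/def2-TZVP//B3LYP-D3(BJ)/def2-SVP in the gas phase that comes to 21.4 kcal/mol. Counted from the complex of the two partners the barrier in electronic energy at B3LYP-D3(BJ)/def2-SVP in the gas phase is 6.4 kcal/mol higher than counted from the separated molecules. Keep basis-set superposition in mind: with a double-zeta basis, partners that sit close use each other's basis functions, so the complex and the saddle point both come out a few kcal/mol too low relative to the separated molecules.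

Next, hold the geometries fixed and change only the method. On the geometries optimised at B3LYP-D3(BJ)/def2-SVP, the saddle point's and those of the minima on both sides, the barrier in electronic energy above the separated molecules in the gas phase comes to 11.8 kcal/mol at B3LYP-D3(BJ)/def2-SVP, 20.7 kcal/mol at B3LYP/6-31G(d), 11.2 kcal/mol at M06-2X/6-31G(d) and 17.1 kcal/mol at ωB97M-V/def2-TZVP. Set against B3LYP-D3(BJ)/def2-SVP, B3LYP/6-31G(d)//B3LYP-D3(BJ)/def2-SVP raises the barrier, counted from the separated molecules, by 8.9 kcal/mol, both in electronic energy in the gas phase. Set against B3LYP-D3(BJ)/def2-SVP, M06-2X/6-31G(d)//B3LYP-D3(BJ)/def2-SVP moves the barrier, counted from the separated molecules, by 0.6 kcal/mol, which counts as about the same, both in electronic energy in the gas phase.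

Last, where the step leads. The step ends at a reaction energy of -23.0 kcal/mol in electronic energy between the separate, relaxed molecules of the two sides at ωB97M-V/def2-TZVP//B3LYP-D3(BJ)/def2-SVP in the gas phase. The blind forecast of -14.0 kcal/mol for the reaction energy in electronic energy between the separate, relaxed molecules of the two sides at ωB97M-V/def2-TZVP//B3LYP-D3(BJ)/def2-SVP in the gas phase lies 9.0 kcal/mol over the calculated value. The path shows a reaction energy of -18.7 kcal/mol in electronic energy between the minima at the two ends of the path at ωB97M-V/def2-TZVP//B3LYP-D3(BJ)/def2-SVP in the gas phase. A second method gives a reaction energy of -15.3 kcal/mol in electronic energy between the minima at the two ends of the path at B3LYP-D3(BJ)/def2-SVP in the gas phase.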